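Notes to self on the pair `CS[C:9](=[S:5])[O:4][CH2:8][CH2:7]C#N` and `C[CH2:7][CH2:8][O:4][C:9](=[S:5])SC`. The single change is the group on O4: 2-cyanoethyl in one, propyl in the other. Seen from the reacting atoms, the difference is what C7 carries besides H7, a cyano group or a methyl group. C7 is an atom that gives up a bond. The rest of the skeleton is identical.

The step as drawn, for the 2-cyanoethyl member: `CS[C:9](=[S:5])[O:4][CH2:8][CH2:7]C#N>>CS[C:9]([SH:5])=[O:4].N#C[CH:7]=[CH2:8]`. H7-C7 breaks, C8-O4 breaks, H7-S5 forms, and the reacting atoms make a ring of six at the transition state. The products are an alkene and the same sulfur-bearing fragment `CSC(=O)S` in both cases.

Questions to carry along. How high is each barrier? How far has each of the three bonds come at the saddle point? Where does charge sit on C7, O4 and S5?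

Convention for what follows: unless something else is named, an energy here is an electronic energy at ωB97M-V/def2-TZVP on geometries from B3LYP-D3(BJ)/def2-SVP in the gas phase, and a barrier is counted from the reactant at its lowest located minimum. For the effect of the swap, the calculation gives that the barrier in electronic energy above the reactant at its lowest located minimum at ωB97M-V/def2-TZVP//B3LYP-D3(BJ)/def2-SVP in the gas phase of the 2-cyanoethyl member and that of the propyl member lie 0.4 kcal/mol apart, which counts as about the same.

Now the transition states, and for these the charges are IAO charges and the bond orders are of Wiberg's kind, in the IAO basis, at B3LYP-D3(BJ)/def2-SVP. The changed group stands on C7. H7-C7 is the bond to ask about at the start, and the calculation finds that the share of its change in bond order that H7-C7 has made at the transition state of the propyl member, 39%, is smaller than that at the transition state of the 2-cyanoethyl member, 51%. The same hydrogen goes to sulfur, and there the share of its change in bond order that H7-S5 has made at the transition state of the 2-cyanoethyl member, 47%, is larger than that at the transition state of the propyl member, 33%. Then the bond at the other end of the ethylene unit: the share of its change in bond order that C8-O4 has made at the transition state of the propyl member, 64%, is larger than that at the transition state of the 2-cyanoethyl member, 53%.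

Within each member, which bond has come further? For the propyl case the calculation says that at the transition state of the propyl member, H7-C7 is less advanced than C8-O4, and C8-O4 is further along than H7-S5 at the transition state of the propyl member. For the cyano case it says that C8-O4 and H7-C7 are about equally far along at the transition state of the 2-cyanoethyl member, and H7-C7 and H7-S5 are about equally far along at the transition state of the 2-cyanoethyl member. On the position along the path, the transition state is central in both members.

Charges next, starting at the carbon that bears the changed group. The calculation gives that the charge on C7 at the transition state of the 2-cyanoethyl member, -0.32 e, is more negative than that at the transition state of the propyl member, -0.25 e. At the leaving oxygen, the charge on O4 at the transition state of the 2-cyanoethyl member, -0.38 e, is more positive than that at the transition state of the propyl member, -0.41 e. At the sulfur that takes up H7, the charge on S5 at the transition state of the propyl member, -0.18 e, is more negative than that at the transition state of the 2-cyanoethyl member, -0.11 e. For the remaining reacting atoms, the two members are about the same in the charge on H7 and the charge on C8, all at the transition state.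

Where does the step end? The calculation gives that the reaction energy in electronic energy between the separate, relaxed molecules of the two sides at ωB97M-V/def2-TZVP//B3LYP-D3(BJ)/def2-SVP in the gas phase for the propyl member, 11.8 kcal/mol, and that for the 2-cyanoethyl member, 12.2 kcal/mol, are about the same.

One more check for later, the barriers on the geometry's own footing: the calculation gives that the barrier in electronic energy above the reactant at its lowest located minimum at B3LYP-D3(BJ)/def2-SVP in the gas phase for the propyl member, 39.6 kcal/mol, and that for the 2-cyanoethyl member, 39.3 kcal/mol, are about the same.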